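The forecaster thought first of a plain question on seeing the two structures: which atoms have to meet? The drawn step is `Cc1cc([Si](C)(C)C)c[c:8]([N:1]=[N+:3]=[N-:4])[n:9]1>>Cc1cc([Si](C)(C)C)c[c:8]2[n:1][n:3][n:4][n:9]12`. On the left stands a pyridine ring with a methyl group next to the ring nitrogen N9, a trimethylsilyl group elsewhere on the ring, and an azide chain on C8 that runs through N1 and N3 to N4. On the right the end of that chain is joined to the ring nitrogen. The product carries a five-membered ring fused to the six-membered one, and N9-N4 is the bond that forms. As drawn, from left to right, this step is an azide-tetrazole ring closure.

What would somebody need to know to forecast this step from the drawing alone? The forecaster reasoned that the lone pair on N9 would be the nucleophile. It thought that N4 would have to bend inward as the azide unit gave up its linearity. The forecaster judged that this bending and the approach of N4 across the short tether through C8 would be the main costs of the barrier. The methyl group beside N9 was expected to donate electron density, and the remote trimethylsilyl group was expected to do little. The forecaster reasoned that closure on an electron-rich pyridine should be facile, and it inferred a figure for the barrier from that. And the forming bond? The forecaster reasoned that the new bond would end at the length of a ring bond in the product. It expected N9-N4 at the saddle point to be longer than that, in the range where the lone pair would begin to overlap with the bending azide. It expected that distance to make the transition state central.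

Does a saddle point exist between the two ends at all? The calculation locates one, with a single imaginary frequency of 263i cm-1. How far apart are the two atoms that must meet? The optimised structures have N9-N4 at 1.35 Å at the product end of the path and N9-N4 at 2.01 Å at the transition state. The forecast of 2.00 Å for N9-N4 proved 0.01 Å too short, which counts as a hit.

A distance leaves open what the electrons are doing, and that has to be asked next. Charges are IAO charges and bond orders are Wiberg bond orders in the IAO basis, at B3LYP-D3(BJ)/def2-SVP. For N9 the path offers a charge of -0.33 e on N9 at the reactant end of the path and a charge of -0.20 e on N9 at the transition state. For N4 the same two points give a charge of -0.14 e on N4 at the reactant end of the path and a charge of -0.08 e on N4 at the transition state. What has happened to the bonds of the azide chain by then? The saddle point shows a bond order of 1.16 for C8-N1 and a bond order of 2.10 for N3-N4. The bond that forms has a bond order of 0.43 for N9-N4. How far has it come? N9-N4 stands at 35% of its change in bond order. Along the path the bonds change in one stage. The blind forecast that the transition state would be central does not hold: the transition state is early.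

That leaves the energy, and the question of what the climb to this saddle point costs. What follows is electronic energy at ωB97M-V/def2-TZVP on geometries from B3LYP-D3(BJ)/def2-SVP in the gas phase, with each barrier counted from the minimum at the reactant end of the path, wherever nothing else is named. The closure carries a -6.8 kcal/mol reaction energy between the minima at the two ends of the path, in electronic energy at ωB97M-V/def2-TZVP//B3LYP-D3(BJ)/def2-SVP in the gas phase. How firm is the barrier under a change of functional or surroundings? The functional of the geometries yields a barrier of 19.3 kcal/mol above the minimum at the reactant end of the path, in electronic energy at B3LYP-D3(BJ)/def2-SVP in the gas phase. What does a surrounding medium do to that value? The barrier, counted from the reactant at its lowest located minimum, moves by 0.7 kcal/mol on the way from the gas phase into a conductor-like polarizable continuum model of toluene, at B3LYP-D3(BJ)/def2-SVP, in electronic energy: the two values count as about the same. The barrier, counted from the reactant at its lowest located minimum, falls by 1.4 kcal/mol on the way from the gas phase into the SMD (solvation model based on density) continuum model of toluene, at B3LYP-D3(BJ)/def2-SVP, in electronic energy. The barrier, counted from the reactant at its lowest located minimum, falls by 1.4 kcal/mol on the way from the gas phase into a conductor-like polarizable continuum model of acetonitrile, at B3LYP-D3(BJ)/def2-SVP, in electronic energy. The barrier, counted from the reactant at its lowest located minimum, falls by 2.2 kcal/mol on the way from the gas phase into the SMD (solvation model based on density) continuum model of acetonitrile, at B3LYP-D3(BJ)/def2-SVP, in electronic energy. Back in the gas phase, a second functional yields a barrier of 22.6 kcal/mol above the minimum at the reactant end of the path, in electronic energy at M06-2X/def2-TZVP//B3LYP-D3(BJ)/def2-SVP in the gas phase. A third brings a barrier of 19.6 kcal/mol above the minimum at the reactant end of the path, in electronic energy at PBE0-D3(BJ)/def2-SVP//B3LYP-D3(BJ)/def2-SVP in the gas phase. A fourth brings a barrier of 19.9 kcal/mol above the minimum at the reactant end of the path, in electronic energy at ωB97X-D/6-311+G(d,p)//B3LYP-D3(BJ)/def2-SVP in the gas phase. One value remains to be asked for, and the calculation answers with a barrier of 19.2 kcal/mol above the minimum at the reactant end of the path, in electronic energy at ωB97M-V/def2-TZVP//B3LYP-D3(BJ)/def2-SVP in the gas phase. The blind forecast of 22.0 kcal/mol for the barrier in electronic energy above the minimum at the reactant end of the path at ωB97M-V/def2-TZVP//B3LYP-D3(BJ)/def2-SVP in the gas phase proved 2.8 kcal/mol too high.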